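The bonds to make and break are plain from the drawing `C[S@@:6](=[O:3])[C:4]1(C=O)CCCCC[CH2:8]1>>C[S:6][OH:3].O=C[C:4]1=[CH:8]CCCCC1`: H8-O3 forms, H8-C8 breaks and C4-S6 breaks. Put in bench terms, H8 moves from C8 to O3, and S6 leaves C4 with O3 and its methyl group still attached. C8-C4 rises to a double bond and S6-O3 drops to a single bond, which gives the unsaturated aldehyde `O=CC1=CCCCCC1` and the small sulfur fragment `CSO`. The carbon ring has seven members on both sides of the arrow, and the aldehyde group takes no part in the bond changes. The step drawn here, read from left to right, is a sulfoxide syn elimination.

A synthetic chemist wants to know a few things here. How high is the barrier, what is the reaction energy, and how far do those numbers differ from level to level? The saddle point and the minima on both sides were optimised at B3LYP-D3(BJ)/def2-SVP, and each other level here is a single point on those geometries. The saddle point is s-cis: the oxygen of the non-reacting carbonyl group on C4 lies on the same side of its bond to C4 as the forming double bond C8-C4.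

For the energies, the level is B3LYP-D3(BJ)/def2-SVP in the gas phase, the energies are given in electronic energy and a barrier is counted from the reactant at its lowest located minimum, unless something else is named. The climb to the saddle point comes out as a barrier of 17.1 kcal/mol at B3LYP-D3(BJ)/def2-SVP in the gas phase, in electronic energy, above the reactant at its lowest located minimum. The whole change from the sulfoxide to the two products carries a reaction energy of 4.3 kcal/mol at B3LYP-D3(BJ)/def2-SVP in the gas phase, in electronic energy, between the separate, relaxed molecules of the two sides.

Next comes a second basis set on the same geometries. On those geometries the calculation shows a barrier of 20.2 kcal/mol at B3LYP-D3(BJ)/6-31G(d)//B3LYP-D3(BJ)/def2-SVP in the gas phase, in electronic energy, above the reactant at its lowest located minimum. For the overall change it shows a reaction energy of 7.2 kcal/mol at B3LYP-D3(BJ)/6-31G(d)//B3LYP-D3(BJ)/def2-SVP in the gas phase, in electronic energy, between the separate, relaxed molecules of the two sides. Going from B3LYP-D3(BJ)/def2-SVP to B3LYP-D3(BJ)/6-31G(d)//B3LYP-D3(BJ)/def2-SVP, in electronic energy in the gas phase, raises the barrier, counted from the reactant at its lowest located minimum, by 3.1 kcal/mol.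

Now a different functional, with the basis set of the geometry optimisation. On the same geometries the single-point energies yield a barrier of 20.5 kcal/mol at PBE0-D3(BJ)/def2-SVP//B3LYP-D3(BJ)/def2-SVP in the gas phase, in electronic energy, above the reactant at its lowest located minimum. The two sides of the arrow are then separated by a reaction energy of 8.6 kcal/mol at PBE0-D3(BJ)/def2-SVP//B3LYP-D3(BJ)/def2-SVP in the gas phase, in electronic energy, between the separate, relaxed molecules of the two sides. Going from B3LYP-D3(BJ)/def2-SVP to PBE0-D3(BJ)/def2-SVP//B3LYP-D3(BJ)/def2-SVP, in electronic energy in the gas phase, raises the barrier, counted from the reactant at its lowest located minimum, by 3.4 kcal/mol.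

The remaining level changes functional and basis set in one move. What does it give for this saddle point? The calculation arrives at a barrier of 31.5 kcal/mol at M06-2X/def2-TZVP//B3LYP-D3(BJ)/def2-SVP in the gas phase, in electronic energy, above the reactant at its lowest located minimum. The overall change comes to a reaction energy of 9.0 kcal/mol at M06-2X/def2-TZVP//B3LYP-D3(BJ)/def2-SVP in the gas phase, in electronic energy, between the separate, relaxed molecules of the two sides. Going from B3LYP-D3(BJ)/def2-SVP to M06-2X/def2-TZVP//B3LYP-D3(BJ)/def2-SVP, in electronic energy in the gas phase, raises the barrier, counted from the reactant at its lowest located minimum, by 14.4 kcal/mol.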